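Which bonds have to be made and changed as you read `CCC(=O)C[C:7](CC(=O)CC)=[O+:2][O-:4]>>CCC(=O)C[C:7]1(CC(=O)CC)[O:2][O:4]1`: what becomes of C7-O4 and C7-O2? The step drawn here, read from left to right, is a closure of a carbonyl oxide to a dioxirane. Start with the reactant and ask where its formal charges stand. O2 carries the positive charge and O4 the negative one. O2 stands between C7 and O4, and O4 is a terminal oxygen, bonded to O2 alone. What does C7 bear? It has a double bond to O2 and two identical side chains, each a methylene group joined to a ketone carbonyl carbon that carries an ethyl group. C7 has no hydrogen on it. Now to the bonds. C7-O4 forms, joining the terminal oxygen to the carbon, and C7-O2 drops to a single bond. What is new in the product? It holds a three-membered ring of C7, O2 and O4 and has no formal charges, and C7 now bears two ring oxygens beside its two side chains. Barriers from the reactant at its lowest located minimum, in electronic energy, in the gas phase, on geometries optimised at B3LYP-D3(BJ)/def2-SVP. This step's barrier is 23.6 kcal/mol at B3LYP/def2-SVP and 22.6 kcal/mol at B3LYP-D3(BJ)/def2-SVP: it moves by -1.0 kcal/mol. The median move among 32 steps of its class computed alike is 0.0 kcal/mol; the middle eight tenths reach from -0.9 kcal/mol to +0.3 kcal/mol: this step lies under the lower end of that span. In the median the class hardly moves, by 0.0 kcal/mol: what matters is the allowance; for a next step computed alike, put the B3LYP-D3(BJ)/def2-SVP barrier at the B3LYP/def2-SVP barrier plus the class's median, allowance 0.9 kcal/mol: the sum lay that near in eight of ten or more of the steps counted. With nothing added this step's barriers at B3LYP/def2-SVP and at B3LYP-D3(BJ)/def2-SVP lie 1.0 kcal/mol apart; after the median is added the sum, 23.6 kcal/mol, stands 1.0 kcal/mol away, outside the allowance. This step is itself among the 32 steps counted.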